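The pentafluorophenyl member is `C[C:7](C)=[O+:9][O-:2].Fc1c(F)c(F)c(C[OH:1])c(F)c1F>>C[C:7](C)([O:9][OH:2])[O:1]Cc1c(F)c(F)c(F)c(F)c1F`, and the 1,3-dioxolan-2-yl member is `C[C:7](C)=[O+:9][O-:2].C1COC(C[OH:1])O1>>C[C:7](C)([O:9][OH:2])[O:1]CC1OCCO1`. Taken from left to right as drawn, the one reaction is an addition of the O-H bond of a single water or alcohol molecule across a carbonyl oxide, computed in the gas phase and so is the other.

The same molecule stands on the left-hand side of both reactions: the carbonyl oxide `C[C:7](C)=[O+:9][O-:2]`. Its C7 carries two methyl groups and a double bond to O9, and O9, with a formal positive charge, is joined to O2, with a formal negative charge. Beside it stands an alcohol, whose O1 carries H1 and sits on a methylene carbon. In the pentafluorophenyl member that alcohol is `[OH:1]Cc1c(F)c(F)c(F)c(F)c1F`, and in the 1,3-dioxolan-2-yl member it is `[OH:1]CC1OCCO1`. The right-hand side of each reaction is a single molecule: `C[C:7](C)([O:9][OH:2])[O:1]Cc1c(F)c(F)c(F)c(F)c1F` for the pentafluorophenyl member and `C[C:7](C)([O:9][OH:2])[O:1]CC1OCCO1` for the 1,3-dioxolan-2-yl member. Two bonds are new there, C7-O1 and O2-H1. O1-H1 is gone. C7-O9 drops to a single bond, and both formal charges are gone. The one group that is changed is the substituent on the methylene carbon. In the pentafluorophenyl member it is a benzene ring with fluorine on its five free positions. In the 1,3-dioxolan-2-yl member it is a saturated ring of five atoms, two of them oxygen, attached through the carbon between those two oxygens. On both sides of each reaction, this group stands on the methylene carbon, and that carbon is bonded to O1. The group therefore stands on no atom whose bonds change, and the methylene carbon lies between it and O1.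

What is compared throughout is the electronic reaction energy at B3LYP-D3(BJ)/def2-SVP; for both members the reaction energy is taken between the separate, relaxed molecules of the two sides, right-hand side less left-hand side; a difference of 1.0 kcal/mol or less is too close to call; above that, the lower reaction energy is the more negative or less positive one; the four numbers rest on the structures optimised in the gas phase. In the gas phase the reaction energy of the pentafluorophenyl member is -45.0 kcal/mol and that of the 1,3-dioxolan-2-yl member -47.7 kcal/mol; the difference comes to 2.7 kcal/mol, and the lower value belongs to the 1,3-dioxolan-2-yl member. In a conductor-like polarizable continuum model of acetonitrile the pentafluorophenyl member shows a reaction energy of -37.3 kcal/mol, the 1,3-dioxolan-2-yl member one of -40.5 kcal/mol; the two differ by 3.2 kcal/mol, with the 1,3-dioxolan-2-yl member the lower. On paper, the 1,3-dioxolan-2-yl member's reaction forwards and the pentafluorophenyl member's backwards add up to an exchange, whose energy is the 1,3-dioxolan-2-yl member's reaction energy less the pentafluorophenyl member's. The shifts from the gas phase to the conductor-like model of acetonitrile are +7.7 kcal/mol (the pentafluorophenyl member) and +7.2 kcal/mol (the 1,3-dioxolan-2-yl member); the difference reads -2.7 kcal/mol in the gas phase and -3.2 kcal/mol in the conductor-like model of acetonitrile and so changes by 0.5 kcal/mol. The count for this class covers 132 pairs built from 95 reactions: a pair's difference changes by a median of 0.6 kcal/mol, against 6.8 kcal/mol for a reaction energy alone, both as sizes; in eight pairs out of ten the change is 1.6 kcal/mol or less; 87 pairs can be ranked in the gas phase, and in the conductor-like model of acetonitrile the ranking is unchanged in 79, reversed in none and lost, as too close, in 8; that count includes this pair. If a further pair from the class is to be judged, carry the difference in the gas phase over unchanged; eight times out of ten the difference in the conductor-like model of acetonitrile lies within 1.6 kcal/mol of that; the lower member stays the lower in 79 of 87 pairs that can be ranked; single reaction energies are shifted at least twice as much, 6.8 kcal/mol against 0.6 kcal/mol in the median; agreement between the two settings is counted; the accuracy of the continuum model is a separate matter. Carried over unchanged, this pair's difference would be off by 0.5 kcal/mol, within the 1.6 kcal/mol allowed; and the 1,3-dioxolan-2-yl member keeps the lower reaction energy from the gas phase to the conductor-like model of acetonitrile.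

How often such an estimate holds was counted on some computed cases of the class; for further cases it may hold less often.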